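`CO[C@@:7]1(C)[CH2:9][CH:6]=[N:8]1>>CO/[C:7](C)=[N:8]\[CH:6]=[CH2:9]`

`C[C@:7]1(c2ccccc2)[CH2:9][CH:6]=[N:8]1>>C/[C:7](c1ccccc1)=[N:8]/[CH:6]=[CH2:9]`

The two reactions shown share their class: either one, taken from left to right as drawn, is a four-electron ring opening of a 1-azetine.

One swap separates the two drawings: the methoxy member has a methoxy group on C7, attached through its oxygen, where the phenyl member has a phenyl group, attached through a ring carbon. On the left-hand side of each reaction stands a ring of C7, C9, C6 and N8, with a double bond between C6 and N8. On the right-hand side of each stands an open chain: C9 is now a methylene end, joined to C6, then N8, then C7. The bond changes are the same in both members. C9-C7 breaks, and that is the one bond of the ring with no counterpart on the right. C9-C6 rises to a double bond. N8-C7 rises to a double bond. C6-N8 drops to a single bond. No pair of atoms is bonded on the right that was unbonded on the left. The varied group sits directly on an atom whose bonds change: C7, an end of the broken bond and of N8-C7. On the left, C7 is a ring carbon; on the right, it is a carbon of a double bond to nitrogen, with the group still attached.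

The structures of reactants and products were optimised once, in the gas phase, and both media use them; lower means more negative or less positive, and a lower member is named only where the two differ by more than 1.0 kcal/mol; right-hand side less left-hand side, taken between the reactant and the product, each at its lowest located minimum: that is either member's reaction energy; the level B3LYP-D3(BJ)/def2-SVP and electronic energy are common to the four reaction energies.

In the gas phase, -16.1 kcal/mol is computed as the reaction energy of the methoxy member, -9.9 kcal/mol as that of the phenyl member; the two differ by 6.2 kcal/mol, with the methoxy member the lower.

Taken in a conductor-like polarizable continuum model of toluene, the reaction energy is -16.7 kcal/mol in the methoxy member's case and -9.8 kcal/mol in the phenyl member's; the difference comes to 6.9 kcal/mol, and the lower value belongs to the methoxy member.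

On paper, the phenyl member's reaction forwards and the methoxy member's backwards add up to an exchange, whose energy is the phenyl member's reaction energy less the methoxy member's.

The shifts from the gas phase to the conductor-like model of toluene are -0.6 kcal/mol (the methoxy member) and +0.1 kcal/mol (the phenyl member); the difference was +6.2 kcal/mol and becomes +6.9 kcal/mol: a change of 0.7 kcal/mol.

For this class the count runs over 313 pairs, which draw on 264 reactions: 0.2 kcal/mol is the median size of a difference's change, 0.5 kcal/mol that of a reaction energy's shift; in eight pairs out of ten the change is 0.5 kcal/mol or less; 232 pairs can be ranked in the gas phase, and in the conductor-like model of toluene the ranking is unchanged in 225, reversed in none and lost, as too close, in 7; that count includes this pair.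

Looking ahead to the next pair of this class, the difference in the conductor-like model of toluene can be put equal to the one in the gas phase, a rule that is off by 0.5 kcal/mol or less eight times out of ten; of the 232 ranked pairs the ranking survives in 225; the 0.2 kcal/mol of a difference compares with 0.5 kcal/mol for a reaction energy on its own: at least double; the accuracy of the continuum model is not what these counts test.

Held against that rule, this pair's difference changes by 0.7 kcal/mol, outside the rule's 0.5 kcal/mol; the ranking is the same both times: the methoxy member lies lower in the gas phase and in the conductor-like model of toluene.

How often such an estimate holds was counted on some computed cases of the class; for further cases it may hold less often.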